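What sits on the reacting atoms in `Br[C:5]#[N+:4][O-:6].c1cncc([C:2]2=[CH:3]CCC2)c1>>Br[C:5]1=[N:4][O:6][C@:2]2(c3cccnc3)CCC[C@H:3]12`? On the left, C5 carries a bromine atom and is bonded to N4, and N4 is bonded to O6. In the other partner, C2 carries a pyridine ring, C3 carries a hydrogen, and both belong to a five-membered carbon ring. Which bonds have to change? Two new bonds are needed: C5-C3 forms and O6-C2 forms, while C3-C2 drops to a single bond and C5-N4 drops to a double bond. The step drawn here, read from left to right, is a 1,3-dipolar cycloaddition of a nitrile oxide to an alkene. At the saddle point, the reacting atoms form a ring of five atoms.

What must be known before any energy can be trusted? First, where the structures come from: the saddle point and the minima on both sides were optimised at B3LYP-D3(BJ)/def2-SVP, and every other level here is a single point on those structures. Here the level is B3LYP-D3(BJ)/def2-SVP in the gas phase, energies are told in electronic energy and a barrier is measured from the separated molecules, save where something else is named. How much weight can one barrier bear when it carries the name of one level? How far does the number differ when the structures stay and the level is exchanged?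

Begin with the differences, and hold the basis set. From B3LYP-D3(BJ)/def2-SVP to B3LYP/def2-SVP//B3LYP-D3(BJ)/def2-SVP the barrier, counted from the separated molecules, rises by 9.2 kcal/mol; both barriers are in electronic energy in the gas phase. Now keep the method of the geometry's own level and exchange the basis set. From B3LYP-D3(BJ)/def2-SVP to B3LYP-D3(BJ)/6-31G(d)//B3LYP-D3(BJ)/def2-SVP the barrier, counted from the separated molecules, falls by 2.0 kcal/mol; both barriers are in electronic energy in the gas phase. A second basis set deserves the same test. From B3LYP-D3(BJ)/def2-SVP to B3LYP-D3(BJ)/def2-TZVP//B3LYP-D3(BJ)/def2-SVP the barrier, counted from the separated molecules, rises by 2.3 kcal/mol; both barriers are in electronic energy in the gas phase. Two levels remain, and both name a different functional. From B3LYP-D3(BJ)/def2-SVP to ωB97X-D/def2-SVP//B3LYP-D3(BJ)/def2-SVP the barrier, counted from the separated molecules, rises by 5.1 kcal/mol; both barriers are in electronic energy in the gas phase. From B3LYP-D3(BJ)/def2-SVP to ωB97X-D/def2-TZVP//B3LYP-D3(BJ)/def2-SVP the barrier, counted from the separated molecules, rises by 7.6 kcal/mol; both barriers are in electronic energy in the gas phase.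

A difference still leaves open what the barriers themselves are. What stands at each level, in the same order? The geometry's own level has a barrier of 2.3 kcal/mol above the separated molecules, in electronic energy at B3LYP-D3(BJ)/def2-SVP in the gas phase. Beside it stands a barrier of 11.5 kcal/mol above the separated molecules, in electronic energy at B3LYP/def2-SVP//B3LYP-D3(BJ)/def2-SVP in the gas phase. The next level needs two zeros, and the calculation brings a barrier of 0.3 kcal/mol above the separated molecules, in electronic energy at B3LYP-D3(BJ)/6-31G(d)//B3LYP-D3(BJ)/def2-SVP in the gas phase and a barrier of 8.4 kcal/mol above the complex of the two partners, in electronic energy at B3LYP-D3(BJ)/6-31G(d)//B3LYP-D3(BJ)/def2-SVP in the gas phase. Keep basis-set superposition in mind: with a double-zeta basis, partners that sit close use each other's basis functions, so the complex and the saddle point both come out a few kcal/mol too low relative to the separated molecules. Then comes a barrier of 4.6 kcal/mol above the separated molecules, in electronic energy at B3LYP-D3(BJ)/def2-TZVP//B3LYP-D3(BJ)/def2-SVP in the gas phase. The remaining pair consists of a barrier of 7.4 kcal/mol above the separated molecules, in electronic energy at ωB97X-D/def2-SVP//B3LYP-D3(BJ)/def2-SVP in the gas phase and a barrier of 9.9 kcal/mol above the separated molecules, in electronic energy at ωB97X-D/def2-TZVP//B3LYP-D3(BJ)/def2-SVP in the gas phase.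

One question is still open: what separates the two sides of the step at these levels? The first two levels bring a reaction energy of -52.3 kcal/mol between the separate, relaxed molecules of the two sides, in electronic energy at B3LYP-D3(BJ)/def2-SVP in the gas phase and a reaction energy of -43.5 kcal/mol between the separate, relaxed molecules of the two sides, in electronic energy at B3LYP/def2-SVP//B3LYP-D3(BJ)/def2-SVP in the gas phase. The next two bring a reaction energy of -57.6 kcal/mol between the separate, relaxed molecules of the two sides, in electronic energy at B3LYP-D3(BJ)/6-31G(d)//B3LYP-D3(BJ)/def2-SVP in the gas phase and a reaction energy of -48.6 kcal/mol between the separate, relaxed molecules of the two sides, in electronic energy at B3LYP-D3(BJ)/def2-TZVP//B3LYP-D3(BJ)/def2-SVP in the gas phase. The final two bring a reaction energy of -58.5 kcal/mol between the separate, relaxed molecules of the two sides, in electronic energy at ωB97X-D/def2-SVP//B3LYP-D3(BJ)/def2-SVP in the gas phase and a reaction energy of -54.4 kcal/mol between the separate, relaxed molecules of the two sides, in electronic energy at ωB97X-D/def2-TZVP//B3LYP-D3(BJ)/def2-SVP in the gas phase.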